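Notes to self on this pair of sulfone ring openings.

`CC(=O)OC[C:7]1=[CH:1][C@H:2](C)[S:5](=O)(=O)[CH2:9]1>>CC(=O)OC[C:7](/[CH:1]=[CH:2]/C)=[CH2:9].O=[S:5]=O`

`C[C@H:2]1[CH:1]=[C:7](C2OCCO2)[CH2:9][S:5]1(=O)=O>>C/[CH:2]=[CH:1]/[C:7](C1OCCO1)=[CH2:9].O=[S:5]=O`

Taken from left to right as drawn, the one reaction is a cheletropic loss of sulfur dioxide from a 3-sulfolene to a diene and so is the other.

The single change between the two structures is the group on C7: an acetoxymethyl group in the acetoxymethyl member, a 1,3-dioxolan-2-yl group in the 1,3-dioxolan-2-yl member. Left-hand side of each reaction: one molecule, a five-membered ring of C7, C1, C2, S5 and C9, with a double bond between C1 and C7, a methyl group on C2 and two oxygens on S5. Right-hand side: two molecules, an open-chain diene and sulfur dioxide, the latter holding S5. For both members, C2-S5 and C9-S5 are gone, so the ring is open and S5 has no bond to carbon. C2-C1 rises to a double bond, C7-C9 rises to a double bond, and C1-C7 drops to a single bond. The changed group sits directly on C7, itself an atom whose bonds change, on both sides of the arrow: in the ring it is on the alkene carbon next to C9, and in the diene on the inner carbon joined to C1 and C9. The acetoxymethyl group is attached through its methylene carbon, with the ester oxygen one atom further off; the 1,3-dioxolan-2-yl group is attached through the ring carbon between its two oxygens.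

The four reaction energies are electronic energies, computed for the gas phase; lower means further towards the negative; at 1.0 kcal/mol or less apart, two reaction energies are too close to call; structures are not part of the comparison: reactants and products are those optimised at B3LYP-D3(BJ)/def2-SVP for both levels; both reaction energies are defined alike: the difference between the separate, relaxed molecules of the two sides, with the left-hand side subtracted. At B3LYP-D3(BJ)/def2-SVP the reaction energy of the acetoxymethyl member is 8.8 kcal/mol and that of the 1,3-dioxolan-2-yl member 10.5 kcal/mol; the acetoxymethyl member's reaction energy is the lower of the two, by 1.7 kcal/mol. For the reaction energy at B3LYP-D3(BJ)/def2-TZVP the calculation returns 13.1 kcal/mol for the acetoxymethyl member and 13.7 kcal/mol for the 1,3-dioxolan-2-yl member; with a difference of 0.6 kcal/mol no lower member is named. On paper, the 1,3-dioxolan-2-yl member's reaction forwards and the acetoxymethyl member's backwards add up to an exchange, whose energy is the 1,3-dioxolan-2-yl member's reaction energy less the acetoxymethyl member's. From B3LYP-D3(BJ)/def2-SVP to B3LYP-D3(BJ)/def2-TZVP, +4.3 kcal/mol is the shift of the acetoxymethyl member's reaction energy and +3.2 kcal/mol that of the 1,3-dioxolan-2-yl member's; the difference between the two changes by 1.1 kcal/mol, from +1.7 kcal/mol to +0.6 kcal/mol. Within the class (397 counted pairs from 293 reactions), a reaction energy shifts by 4.3 kcal/mol in the median, a difference by 0.5 kcal/mol (sizes only); eight in ten differences change by 1.1 kcal/mol at most; for the 300 pairs that can be ranked at B3LYP-D3(BJ)/def2-SVP, the ranking at B3LYP-D3(BJ)/def2-TZVP is the same in 274, reversed in none and too close to call in 26; this pair was itself counted. In the case of one more pair from this class, the difference at B3LYP-D3(BJ)/def2-TZVP can be put equal to the one at B3LYP-D3(BJ)/def2-SVP, a rule that is off by 1.1 kcal/mol or less eight times out of ten; of the 300 ranked pairs the ranking survives in 274; single reaction energies are shifted at least twice as much, 4.3 kcal/mol against 0.5 kcal/mol in the median; the accuracy of either level is not what these counts test. This pair: a change of 1.1 kcal/mol in the difference, within the 1.1 kcal/mol that covers eight pairs in ten; at B3LYP-D3(BJ)/def2-SVP the lower reaction energy belongs to the acetoxymethyl member; at B3LYP-D3(BJ)/def2-TZVP the call is too close.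

How often such an estimate holds was counted on some computed cases of the class; for further cases it may hold less often.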